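Which bonds have to be made and broken to get from one side to the other of `C[C:6](=[CH2:7])[CH-:9][N+:5]#[C:1]c1ccc(C#N)cc1>>C[C:6]1=[CH:9][N:5]=[C:1](c2ccc(C#N)cc2)[CH2:7]1`?

The bond to be made is C1-C7, and no pair of bonded atoms comes apart altogether. The step drawn here, read from left to right, is a 1,5-electrocyclisation of a C-vinyl nitrile ylide. The left side is an open chain with two formal charges, plus on N5 and minus on C9. The right side carries no formal charge and is built on a five-membered ring that holds one nitrogen. C1-C7 closes that ring, and N5, C9 and C6 are its other members. C1-N5, a triple bond on the left, drops to a double bond, and these two atoms make up the imine unit of the ring. C6-C7, a double bond on the left, drops to a single bond. C9-C6, a single bond on the left, rises to a double bond, and this is the carbon-carbon double bond of the ring. At the reacting atoms, C1 carries a para-cyanophenyl ring, C6 a methyl group and C9 one hydrogen. C7 is a terminal methylene end on the left and bears the same two hydrogens as a ring member on the right.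

A reaction energy here is the product side's energy less the reactant side's, taken between the reactant and the product, each at its lowest located minimum; the geometries, the harmonic frequencies and the energies all come from one level, B3LYP-D3(BJ)/def2-SVP in the gas phase; in this class one molecule becomes another; free energies are for ideal gases at 298.15 K, each species at 1 atm. In electronic energy the reaction energy is -43.7 kcal/mol, in free energy -39.8 kcal/mol: this step's correction comes to +3.9 kcal/mol. Of this correction +1.2 kcal/mol is zero-point energy and thermal enthalpy and +2.7 kcal/mol the entropy term. Leaving the class aside and counting all 14,077 computed steps in which one molecule becomes another, none larger than 26 non-hydrogen atoms, the middle one of the corrections is 0.0 kcal/mol; four in five stay between -1.7 kcal/mol and +2.8 kcal/mol; for a step whose class is not counted, that gives: the electronic reaction energy as it stands, margin 2.8 kcal/mol. In this one class 99 steps are counted: median correction +3.4 kcal/mol, four fifths of them between +2.6 kcal/mol and +4.0 kcal/mol; this step lies inside that range. The reaction energy in free energy of a further step of this class is estimated by its electronic reaction energy plus 3.4 kcal/mol, the margin being 0.8 kcal/mol (how far that range reaches from its median); a margin here is on the correction alone, not on the reaction energy's own accuracy. Here the rule by the count of molecules leaves -43.7 kcal/mol as it stands, and the calculation gives -39.8 kcal/mol: a gap of 3.9 kcal/mol, outside that rule's margin of 2.8 kcal/mol. By the class's rule the estimate is -43.7 kcal/mol plus 3.4 kcal/mol, or -40.3 kcal/mol: a gap of 0.5 kcal/mol to the computed -39.8 kcal/mol, inside that rule's margin of 0.8 kcal/mol; on this step the class's rule is the closer of the two. B3LYP-D3(BJ)/def2-SVP puts this step's electronic reaction energy too high: on the same geometries ωB97M-V/def2-TZVP gives -51.3 kcal/mol.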